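Exam question: follow the step `CC(C)O[C:6]1=[C:5](C)[CH2:1][S@:9](=O)[O:3][CH2:7]1>>CC(C)O[C:6]([C:5](C)=[CH2:1])=[CH2:7].O=[S:9]=[O:3]` along its path and state how high its barrier lies.

C6 carries the isopropoxy group and C5 carries the methyl group, and these two ring carbons are joined by the double bond of the ring. C1 and C7 are methylene carbons. C1 stands between C5 and the sulfur S9, while C7 stands between C6 and the oxygen O3. S9 is bonded to O3 in the ring and bears a second oxygen outside it. The ring has six members.

The step drawn here, read from left to right, is a retro-hetero-Diels-Alder loss of sulfur dioxide from a sultine to a diene.

The right-hand side holds the diene `[CH2:1]=[C:5](C)[C:6](=[CH2:7])OC(C)C` and the small molecule `O=[S:9]=[O:3]`. Two bonds break, and they are the two that tie the sulfur-oxygen unit to carbon: C1-S9 on one side of the ring and C7-O3 on the other. What leaves is made of S9, O3 and the outer oxygen. What stays is a chain of four carbons, C1, C5, C6 and C7, with the methyl group on C5 and the isopropoxy group on C6. In the drawing of that chain, C1-C5 rises to a double bond, C6-C7 rises to a double bond and C5-C6 drops to a single bond. In the sulfur unit, O3-S9 rises to a double bond.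

For all that comes, the level is B3LYP-D3(BJ)/def2-SVP in the gas phase, the energies are given in electronic energy and a barrier is counted from the minimum at the reactant end of the path, unless something else is named. Further, by bond order is meant the Wiberg bond order in the IAO basis.

Look at C1-S9 and C7-O3 on the path: at 24% of the stretch of the path in which the bonds change, the electronic energy at B3LYP-D3(BJ)/def2-SVP in the gas phase is 15.6 kcal/mol above the minimum at the reactant end of the path, with C1-S9 at 2.11 Å (bond order 0.60), C7-O3 at 1.78 Å (0.63).

Where does the transition state lie? The transition state comes at 36% of the stretch of the path in which the bonds change.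

How high does it stand? The calculation gives a barrier of 17.6 kcal/mol in electronic energy above the minimum at the reactant end of the path at B3LYP-D3(BJ)/def2-SVP in the gas phase. Beside it stands a barrier of 22.5 kcal/mol in electronic energy above the minimum at the reactant end of the path at ωB97M-V/def2-TZVP//B3LYP-D3(BJ)/def2-SVP in the gas phase.

How far have the two breaking bonds come at that point? Early or late is judged here by the bond orders: on average the two breaking bonds have come 49% of their way at the transition state (early under 40%, late over 60%), which makes it central; the place on the way, in per cent of the stretch, is a second measure. The path runs in one stage.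

Now C1-S9 and C7-O3 once more: at 98% of the stretch of the path in which the bonds change, the electronic energy at B3LYP-D3(BJ)/def2-SVP in the gas phase is 5.7 kcal/mol above the minimum at the reactant end of the path, with C1-S9 at 2.72 Å (bond order 0.11), C7-O3 at 2.69 Å (0.04).

For the step, the calculation finds a reaction energy of 3.9 kcal/mol in electronic energy between the minima at the two ends of the path at B3LYP-D3(BJ)/def2-SVP in the gas phase.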